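`Fc1c(F)c(F)c([C:6]#[C:1][CH2:9][O:4][S:8]c2ccccc2)c(F)c1F`

The reacting chain runs C6, C1, C9, O4, S8, and a ring stands at each end of it. C6 bears a pentafluorophenyl group and is joined by a triple bond to C1. C1 carries the methylene carbon C9, and C9 holds the oxygen O4. O4 is bonded to S8, a sulfur that bears a phenyl group. The step as drawn is `Fc1c(F)c(F)c([C:6]#[C:1][CH2:9][O:4][S:8]c2ccccc2)c(F)c1F>>Fc1c(F)c(F)c([C:6](=[C:1]=[CH2:9])[S@@:8](c2ccccc2)=[O:4])c(F)c1F`. The step drawn here, read from left to right, is a [2,3]-sigmatropic rearrangement of a propargylic sulfenate to an allenyl sulfoxide. Read across the arrow, the C6-S8 bond forms and the C9-O4 bond breaks. C1-C6 drops from a triple to a double bond, C1-C9 rises to a double bond, and O4-S8 rises to a double bond. On the right, C6, C1 and C9 make up the allene, with the pentafluorophenyl group still on C6 and the sulfur now attached to that same carbon. At the saddle point the reacting atoms form a ring of five atoms.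

The saddle point and the minima on both sides were optimised at B3LYP-D3(BJ)/def2-SVP in the gas phase, and each further level is a single point on those geometries. Throughout, unless something else is named, an energy here is an electronic energy at B3LYP-D3(BJ)/def2-SVP in the gas phase and a barrier is counted from the minimum at the reactant end of the path. What does each further level do to the barrier of this one saddle point? How high is the barrier at each level? And what reaction energy does each level assign to the same two minima?

One single point keeps the functional of the optimisation and changes only the basis set. Set against B3LYP-D3(BJ)/def2-SVP, B3LYP-D3(BJ)/6-31G(d)//B3LYP-D3(BJ)/def2-SVP lowers the barrier, counted from the minimum at the reactant end of the path, by 2.0 kcal/mol; both barriers are in electronic energy in the gas phase. The other three single points share a second functional and run through three basis sets. With the basis set of the previous single point, set against B3LYP-D3(BJ)/def2-SVP, M06-2X/6-31G(d)//B3LYP-D3(BJ)/def2-SVP raises the barrier, counted from the minimum at the reactant end of the path, by 7.7 kcal/mol; both barriers are in electronic energy in the gas phase. For the second basis set of the series, set against B3LYP-D3(BJ)/def2-SVP, M06-2X/6-311+G(d,p)//B3LYP-D3(BJ)/def2-SVP raises the barrier, counted from the minimum at the reactant end of the path, by 7.9 kcal/mol; both barriers are in electronic energy in the gas phase. For the third, set against B3LYP-D3(BJ)/def2-SVP, M06-2X/def2-TZVP//B3LYP-D3(BJ)/def2-SVP raises the barrier, counted from the minimum at the reactant end of the path, by 4.1 kcal/mol; both barriers are in electronic energy in the gas phase.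

The barriers themselves come next, in the same order, with the level of the optimisation at the head. The step there faces a 24.3 kcal/mol barrier in electronic energy above the minimum at the reactant end of the path at B3LYP-D3(BJ)/def2-SVP in the gas phase. The single point that keeps the functional of the optimisation has a 22.3 kcal/mol barrier in electronic energy above the minimum at the reactant end of the path at B3LYP-D3(BJ)/6-31G(d)//B3LYP-D3(BJ)/def2-SVP in the gas phase. Within the series on the second functional, the first basis set has a 32.0 kcal/mol barrier in electronic energy above the minimum at the reactant end of the path at M06-2X/6-31G(d)//B3LYP-D3(BJ)/def2-SVP in the gas phase. The second has a 32.2 kcal/mol barrier in electronic energy above the minimum at the reactant end of the path at M06-2X/6-311+G(d,p)//B3LYP-D3(BJ)/def2-SVP in the gas phase. The third has a 28.4 kcal/mol barrier in electronic energy above the minimum at the reactant end of the path at M06-2X/def2-TZVP//B3LYP-D3(BJ)/def2-SVP in the gas phase.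

Now the two ends of the path, the sulfenate on the left and the allenyl sulfoxide on the right. The level of the optimisation assigns them a reaction energy that comes to 12.1 kcal/mol in electronic energy between the minima at the two ends of the path at B3LYP-D3(BJ)/def2-SVP in the gas phase. The single point on the same functional has a reaction energy that comes to 8.3 kcal/mol in electronic energy between the minima at the two ends of the path at B3LYP-D3(BJ)/6-31G(d)//B3LYP-D3(BJ)/def2-SVP in the gas phase. The series on the second functional opens with a reaction energy that comes to 14.2 kcal/mol in electronic energy between the minima at the two ends of the path at M06-2X/6-31G(d)//B3LYP-D3(BJ)/def2-SVP in the gas phase. Its second basis set has a reaction energy that comes to 14.4 kcal/mol in electronic energy between the minima at the two ends of the path at M06-2X/6-311+G(d,p)//B3LYP-D3(BJ)/def2-SVP in the gas phase. Its third has a reaction energy that comes to 6.3 kcal/mol in electronic energy between the minima at the two ends of the path at M06-2X/def2-TZVP//B3LYP-D3(BJ)/def2-SVP in the gas phase. By experiment this kind of rearrangement runs downhill, even where a calculation makes it uphill: in solution, propargylic sulfenates as a rule turn wholly into the allenyl sulfoxides.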